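`FC(F)(F)[C:7]([CH:8]=[CH2:2])=[CH2:3].O=[N+]([O-])[CH:6]=[CH2:5]`

Let us start at the board with the bonds that have to be made. C2-C5 forms and C3-C6 forms, and those are the two new bonds that join the diene to the alkene. Inside the diene, C2-C8 drops to a single bond and C7-C3 drops to a single bond, while the bond in the middle, C8-C7, rises to a double bond. In the nitroalkene, C5-C6 drops to a single bond. The reacting atoms form a ring of six atoms at the transition state, and the product as drawn is a cyclohexene that carries the nitro group.

We draw one member in full to have the labels in front of us: `FC(F)(F)[C:7]([CH:8]=[CH2:2])=[CH2:3].O=[N+]([O-])[CH:6]=[CH2:5]>>O=[N+]([O-])[C@H:6]1[CH2:3][C:7](C(F)(F)F)=[CH:8][CH2:2][CH2:5]1`. The alkene partner, `[CH2:5]=[CH:6][N+](=O)[O-]`, is shared by all seven members. Its nitro group sits on C6, and C5 is the bare methylene end.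

What differs from member to member? Only the group on C7. C7 is an inner carbon of the diene, bonded to C3 on one side and to C8 on the other. It takes part in neither new bond itself. Its neighbour C3 is the end that goes to C6, the carbon with the nitro group. The other end, C2, is separated from the varied group by C8 and C7, and it goes to C5. In the product ring the varied group and the nitro group sit on C7 and C6, with the methylene C3 between them.

How do we group the members as drawn? In four of them the atom attached to C7 is a carbon: trifluoromethyl in `C=CC(=C)C(F)(F)F`, methyl in `C=CC(=C)C`, cyano in `C=CC(=C)C#N`, tert-butyl in `C=CC(=C)C(C)(C)C`. In two of them it is a halogen: fluoro in `C=CC(=C)F` and chloro in `C=CC(=C)Cl`. In one it is silicon, the trimethylsilyl group of `C=CC(=C)[Si](C)(C)C`. We can also sort by branching. Trifluoromethyl, tert-butyl and trimethylsilyl each have a central atom with three further atoms on it; fluoro and chloro are single atoms; cyano is a linear two-atom rod; methyl carries only hydrogens.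

Now, how high is the climb in each case? We need a convention for the energies: unless something else is named, an energy here is an electronic energy at ωB97M-V/def2-TZVP on geometries from B3LYP-D3(BJ)/def2-SVP in the gas phase, and a barrier is counted from the separated molecules. Each member's transition state is the exo one; the endo paths are not compared here.

We walk along the members pair by pair. Starting with the two fluorine-bearing groups, the barrier in electronic energy above the separated molecules at ωB97M-V/def2-TZVP//B3LYP-D3(BJ)/def2-SVP in the gas phase for the fluoro member, 17.5 kcal/mol, is higher than that for the trifluoromethyl member, 14.4 kcal/mol. Moving on from the single halogen atom to the plain alkyl group, the barrier in electronic energy above the separated molecules at ωB97M-V/def2-TZVP//B3LYP-D3(BJ)/def2-SVP in the gas phase for the fluoro member, 17.5 kcal/mol, and that for the methyl member, 16.5 kcal/mol, are about the same. Next to that, the barrier in electronic energy above the separated molecules at ωB97M-V/def2-TZVP//B3LYP-D3(BJ)/def2-SVP in the gas phase for the methyl member, 16.5 kcal/mol, and that for the cyano member, 16.0 kcal/mol, are about the same. Then we exchange the linear rod for the silicon group, and the barrier in electronic energy above the separated molecules at ωB97M-V/def2-TZVP//B3LYP-D3(BJ)/def2-SVP in the gas phase for the cyano member, 16.0 kcal/mol, is higher than that for the trimethylsilyl member, 14.1 kcal/mol. Silicon against carbon as the central atom is the next pair on the board: the barrier in electronic energy above the separated molecules at ωB97M-V/def2-TZVP//B3LYP-D3(BJ)/def2-SVP in the gas phase for the trimethylsilyl member, 14.1 kcal/mol, and that for the tert-butyl member, 13.8 kcal/mol, are about the same. The remaining halogen comes in through one more pair, in which the barrier in electronic energy above the separated molecules at ωB97M-V/def2-TZVP//B3LYP-D3(BJ)/def2-SVP in the gas phase for the chloro member, 16.3 kcal/mol, is higher than that for the tert-butyl member, 13.8 kcal/mol. For the width of the whole set, the computed values give a range of 3.7 kcal/mol between the lowest and the highest value of the barrier in electronic energy above the separated molecules at ωB97M-V/def2-TZVP//B3LYP-D3(BJ)/def2-SVP in the gas phase in the series.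

Where on the path do these saddle points sit? According to the calculation, the transition state is early in all seven members.

Which other quantity changes from member to member along with the barrier? We take one at a time, and we begin with the reaction energies. The products differ only in the group on the ring double bond, and the optimised structures put them in rising order of the reaction energy in electronic energy between the separate, relaxed molecules of the two sides at ωB97M-V/def2-TZVP//B3LYP-D3(BJ)/def2-SVP in the gas phase: the tert-butyl member, -54.2 kcal/mol, and the trifluoromethyl member, -53.4 kcal/mol, and the trimethylsilyl member, -53.2 kcal/mol, about the same; the cyano member, -51.4 kcal/mol, and the methyl member, -51.4 kcal/mol, and the chloro member, -51.3 kcal/mol, about the same; the fluoro member, -50.2 kcal/mol.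

Does the reaction energy go along with the barrier here?

Among the seven members, in every pair that differs in both, the lower barrier in electronic energy above the separated molecules at ωB97M-V/def2-TZVP//B3LYP-D3(BJ)/def2-SVP in the gas phase goes with the lower reaction energy between the separate, relaxed molecules of the two sides.

Now the geometry of the saddle points, and in particular the two forming distances. We write them member by member under the drawings. For the three branched groups the optimised saddle points have 2.16 Å for C2-C5 and 2.39 Å for C3-C6 at the transition state of the trifluoromethyl member, 2.16 Å for C2-C5 and 2.45 Å for C3-C6 at the transition state of the tert-butyl member and 2.14 Å for C2-C5 and 2.43 Å for C3-C6 at the transition state of the trimethylsilyl member. For the two halogens we find 2.10 Å for C2-C5 and 2.44 Å for C3-C6 at the transition state of the fluoro member and 2.13 Å for C2-C5 and 2.41 Å for C3-C6 at the transition state of the chloro member. The remaining two carbon groups come with 2.11 Å for C2-C5 and 2.44 Å for C3-C6 at the transition state of the methyl member and 2.18 Å for C2-C5 and 2.38 Å for C3-C6 at the transition state of the cyano member.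

And the C2-C5 distance at the transition state, the one at the end of the diene that is remote from the varied group?

Among the seven members, in six of the seven pairs that differ in both, the lower barrier in electronic energy above the separated molecules at ωB97M-V/def2-TZVP//B3LYP-D3(BJ)/def2-SVP in the gas phase goes with the longer C2-C5 distance at the transition state, in the other one with the shorter; in seven further pairs the barrier differs though that distance does not.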